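What can be read off the drawing before any number is asked for? The reactant is `[H]/N=C(C)\C(O)=C(\N)OC`, with labels `[H]/N=[C:4](C)\[C:5](O)=[C:1](\N)[O:9]C`. C4 is an imine carbon that bears a methyl group and the nitrogen with its hydrogen. C5, its neighbour, bears a hydroxyl group and is doubly bonded to C1. C1 bears an amino group and the methoxy oxygen O9. The products are `[H]/N=[C:4](/C)[O:9]C` and `N[C:1]#[C:5]O`. To get there, C4-O9 forms, while C5-C4 breaks and C1-O9 breaks. The reacting atoms C1, C5, C4 and O9 make up a ring of four atoms at the transition state. In the second product C1 and C5 are drawn with a triple bond and keep the amino and hydroxyl groups.

What would somebody say who had only these structures? The forecaster reasoned that the reactant is a stabilised conjugated system and that the alkyne with its two heteroatom substituents should be costly to make. It reasoned that a shift through four centres would have poor orbital overlap, so the barrier should exceed the cost of the products alone. The forecaster argued that so costly a step should have a late transition state. The forecaster pictured C4 as electrophilic and thought that the amino nitrogen on C1 could push O9 off, so that C4-O9 would change before C5-C4. From that sequence the forecaster concluded that the path would run in two stages through a single transition state, the oxygen migration and then the carbon-carbon scission.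

Two conventions have to be known before the path can be followed. For the energies, barriers are counted from the minimum at the reactant end of the path; unless something else is named they are given in electronic energy, in the gas phase, at B3LYP-D3(BJ)/def2-SVP. For the bonds, the charges are IAO charges and the bond orders are of Wiberg's kind, in the IAO basis.

Where does the oxygen stand in the middle of the stretch, and what has the carbon-carbon bond done by then? In the calculation, at 50% of the stretch of the path in which the bonds change the electronic energy at B3LYP-D3(BJ)/def2-SVP in the gas phase is 64.3 kcal/mol above the minimum at the reactant end of the path, with C4-O9 at 1.91 Å (bond order 0.27), C5-C4 at 1.49 Å (0.95), C1-O9 at 1.84 Å (0.56).

How high does the path go from there? The top of the path is a barrier in electronic energy above the minimum at the reactant end of the path at B3LYP-D3(BJ)/def2-SVP in the gas phase that comes to 78.3 kcal/mol. A second functional on the same geometries yields a barrier in electronic energy above the minimum at the reactant end of the path at ωB97M-V/def2-TZVP//B3LYP-D3(BJ)/def2-SVP in the gas phase that comes to 79.8 kcal/mol. On the height, the blind forecast of 55.0 kcal/mol for the barrier in electronic energy above the minimum at the reactant end of the path at B3LYP-D3(BJ)/def2-SVP in the gas phase lies 23.3 kcal/mol under the calculated value.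

Where on the path does this top lie? The transition state comes at 64% of the stretch of the path in which the bonds change. The blind forecast that the transition state would be late does not hold: judged by how far the bond changes have come, the transition state is central.

The next thing to look at is the far side of the top, where the question is how much is left of the link between the two fragments. There, at 76% of the stretch of the path in which the bonds change the electronic energy at B3LYP-D3(BJ)/def2-SVP in the gas phase is 72.0 kcal/mol above the minimum at the reactant end of the path, with C4-O9 at 1.47 Å (bond order 0.84), C5-C4 at 1.64 Å (0.70), C1-O9 at 2.45 Å (0.03).

Which of the two bonds at C4 goes through its change at which place? The computed bond orders say that C4-O9 is half changed at 61% of the stretch of the path in which the bonds change, and that C5-C4 is half changed at 83% of that stretch. As for the sequence, the blind forecast that C4-O9 would change before C5-C4 along the path holds: along the path C4-O9 changes before C5-C4.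

One question remains, that of the form of the path as a whole: the forecast that the path would run in two stages does not hold: the path runs in one stage.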